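In `CC[CH2:6][S:5][S@@:4](C)=[O:8]>>CC[CH:6]=[S:5].C[S:4][OH:8]`, the bond to be made is H6-O8, and the bonds to be broken are H6-C6 and S5-S4.

As drawn, from left to right, this step is a syn elimination of a thiosulfinate over five centres, giving a thiocarbonyl compound and a sulfenic acid.

What stands at the reacting atoms in the reactant? C6 is a methylene carbon that bears an ethyl group and H6, and it is joined to S5. S4, a stereocentre as drawn, is joined to S5 and bears a methyl group and O8.

Which atoms make up the ring? At the saddle point the reacting atoms C6, S5, S4, O8 and H6 form a ring of five atoms, and H6 passes from C6 to O8.

What do the two sulfur atoms become? C6-S5 rises to a double bond. S4-O8 drops to a single bond, and O8 now bears the former H6. S4 has two neighbours, O8 and the methyl carbon, and is no longer a stereocentre.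

Barriers are told in electronic energy, at B3LYP-D3(BJ)/def2-SVP; every structure stays as optimised in the gas phase; a solvent model changes the energy alone; a barrier is counted from the reactant at its lowest located minimum.

For this step the calculation gives a barrier of 18.4 kcal/mol in a conductor-like polarizable continuum model of acetonitrile and of 17.8 kcal/mol in the SMD (solvation model based on density) continuum model of acetonitrile: a change of -0.6 kcal/mol.

Among the steps counted for the class, 89 in all, the median of the shifts is -0.5 kcal/mol, and -0.7 kcal/mol to -0.3 kcal/mol is the span of eight in ten; this step, itself counted, lies within that span.

For a further step that belongs to this class, its barrier in the conductor-like model of acetonitrile less 0.5 kcal/mol stands for the one in the SMD model of acetonitrile, in most cases within 0.2 kcal/mol, the span's greatest distance from the median; the margin is on the shift alone, not on how true either model is.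

Carried out on this step, the rule gives 18.4 kcal/mol less 0.5 kcal/mol, that is 17.9 kcal/mol; the barrier computed in the SMD model of acetonitrile is 17.8 kcal/mol, so that 0.1 kcal/mol lies between the two, inside the margin; with nothing taken off the gap would be 0.6 kcal/mol.

How often such an estimate holds was counted on some computed cases of the class; for further cases it may hold less often.

The def2-SVP basis is too small for the bonds of oxidised sulfur. On the same geometries the more reliable ωB97M-V/def2-TZVP puts this step's gas-phase barrier 10.9 kcal/mol higher than B3LYP-D3(BJ)/def2-SVP does.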